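The forecaster in this case could see the drawn structures and the bonds that change, and it could see nothing of the calculation: no energy, no distance, no bond order. The step as drawn is `C/[N:1]=[C:3](C)\[C:5](C)=[CH:4]/N>>C[N:1]1[C:3](C)=[C:5](C)[C@H:4]1N`. Read from the left, the open chain runs from N1, which bears a methyl group, through a double bond to C3, then through a single bond to C5, then through a double bond to C4, which bears an amino group and a hydrogen. C3 and C5 each bear a methyl group. On the right the same atoms stand in a four-membered ring. C4-N1 forms and closes that ring. C3-C5 rises to a double bond. C5-C4 and C3-N1 each drop to a single bond.

The forecaster thought of the step as a four-electron electrocyclic closure. It reasoned that closing a diene into a four-membered ring should be costly, since a conjugated system would be given up. It argued that the amino group on C4 and the electronegative N1 would polarize the chain, and that the new bond should then gain some charge-transfer character. It expected that arrangement to bring the barrier below that of a bare hydrocarbon diene. The forecaster judged that the effects of the methyl groups on C3 and C5 would roughly cancel. The forecaster assumed that the product would lie above the reactant, and it reasoned that the transition state should then resemble the product. It expected C4-N1 to be considerably shortened from the open chain yet to stay longer than a formed bond, and it thought the small size of nitrogen should bring the two atoms slightly closer than in the carbon-carbon case. It concluded that the transition state would be late.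

What the structures leave open is how high the step stands and where its saddle point lies. What follows is electronic energy at ωB97M-V/def2-TZVP on geometries from B3LYP-D3(BJ)/def2-SVP in the gas phase wherever nothing else is named, with each barrier counted from the minimum at the reactant end of the path. The path runs in one stage, and the saddle point has a single imaginary frequency of 539i cm-1. The climb to it comes out as a 60.7 kcal/mol barrier in electronic energy above the minimum at the reactant end of the path at ωB97M-V/def2-TZVP//B3LYP-D3(BJ)/def2-SVP in the gas phase. The blind forecast of 36.0 kcal/mol for the barrier in electronic energy above the minimum at the reactant end of the path at ωB97M-V/def2-TZVP//B3LYP-D3(BJ)/def2-SVP in the gas phase was 24.7 kcal/mol too low. The path ends at the four-membered ring, with a reaction energy of 12.5 kcal/mol in electronic energy between the minima at the two ends of the path at ωB97M-V/def2-TZVP//B3LYP-D3(BJ)/def2-SVP in the gas phase.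

Now the new ring bond. The optimised structure has a C4-N1 distance of 2.33 Å at the transition state. The forecast of 2.05 Å for C4-N1 was 0.28 Å too short. The closed ring then has a C4-N1 distance of 1.52 Å at the product end of the path.

The electronic picture along the path needs one convention: charges are IAO charges and bond orders are Wiberg bond orders in the IAO basis, at B3LYP-D3(BJ)/def2-SVP. The two atoms of the new bond start with -0.30 e on N1 at the reactant end of the path and -0.02 e on C4. Next come -0.42 e on N1 at the transition state and 0.07 e on C4. Among the four bonds of the reacting chain, the calculation has C4-N1 with a bond order of 0.39 and C5-C4 with a bond order of 1.17. The remaining two are C3-C5 with a bond order of 1.54 and C3-N1 with a bond order of 1.29. C4-N1 has covered 41% of the way to its product bond order. On the position of the saddle point along the path, the blind forecast that the transition state would be late does not hold: the saddle point is central.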